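`C[C:7](C)=[CH:3]/[N:4]=[C:6](/N)[CH3:9]`

What do the structures show as drawn? Both channels share one reactant, `C[C:7](C)=[CH:3]/[N:4]=[C:6](\C)N`. C7 carries two methyl groups and is doubly bonded to C3, which bears one hydrogen. C3 is singly bonded to N4, and N4 is doubly bonded to C6. On C6 sit an amino group and a methyl group; the carbon of that methyl group is C9 in the labelling of channel 2.

Which bonds change in channel 1? The two ends of the four-atom chain, C6 and C7, become bonded: C6-C7 forms, and the product `C[C:7]1(C)[CH:3]=[N:4][C:6]1(C)N` holds a four-membered ring. In the drawn structures C7-C3 drops to a single bond, C3-N4 rises to a double bond, and C6-N4 drops to a single bond. The reacting atoms at the transition state form a ring of four atoms.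

Which bonds change in channel 2? Here the methyl carbon changes its partner. C9-C6 breaks and C9-C7 forms, so that C7 bears three methyl groups in the product `C[C:7](C)(/[CH:3]=[N:4]\[C-:6]=[NH2+])[CH3:9]`. C7-C3 drops to a single bond, C3-N4 rises to a double bond, C6-N4 drops to a single bond, and the bond from C6 to the amino nitrogen rises to a double bond. As drawn, the product has a formal negative charge on C6 and a formal positive charge on the neighbouring nitrogen of the former amino group.

What would one expect from the structures alone? The forecaster reasoned that the ring closure of channel 1 should ask only for a twist of the chain that brings its two ends near each other. It expected the price to lie in building a small ring and in the amino group giving up its conjugation with the carbon-nitrogen double bond. For channel 2 the forecaster argued that a saturated methyl group would have neither a lone pair nor a pi system to bind it to both carbons at once. It thought that the group would have to bridge the chain with poor overlap, and that the negative charge on C6 in the product would find no good stabilisation. The forecaster expected that channel 1 would have the lower barrier, by a wide gap.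

How are the energies counted? For all that comes now, barriers are counted from the reactant as the data set optimised it on its own; unless something else is named they are given in electronic energy, in the gas phase, at B3LYP-D3/TZVP. The energies are the RGD1 data set's own, at B3LYP-D3/TZVP; the set assigned each saddle point to its reaction with a trained classifier and reports no path followed from any of them at a DFT level; bond orders and charges are ours, at B3LYP-D3(BJ)/def2-SVP on the data set's geometries.

Which barrier stands where? The blind forecast that channel 1 would have the lower barrier holds: the barrier in electronic energy at B3LYP-D3/TZVP in the gas phase (above the reactant as the data set optimised it on its own) on channel 2, 83.7 kcal/mol, is higher than that on channel 1, 46.2 kcal/mol.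

What does each saddle point look like? In the optimised structure one finds C6-C7 at 2.14 Å at the transition state of channel 1. The migrating methyl group sits between its two partners, with C9-C7 at 2.20 Å and C9-C6 at 2.28 Å at the transition state of channel 2. On the position of the saddle points: the transition state is central in both channels.

Where does the charge sit? A word on definitions: the bond orders are of Wiberg's kind, in the IAO basis and the charges are IAO charges, at B3LYP-D3(BJ)/def2-SVP on the data set's geometries. The ring closure shows a charge of -0.09 e on C7 at the transition state of channel 1 and a charge of 0.27 e on C6. The methyl shift shows a charge of -0.46 e on C9 at the transition state of channel 2, a charge of 0.11 e on C6 and a charge of 0.04 e on C7.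

How do the two product sides stand? The reaction energy in electronic energy at B3LYP-D3/TZVP in the gas phase (between the molecules of the two sides, each as the data set optimised it on its own) on channel 2, 29.8 kcal/mol, is higher than that on channel 1, 23.2 kcal/mol.

What is the verdict of the calculation? Channel 1 has the lower barrier of the two channels told here, and the barrier in electronic energy at B3LYP-D3/TZVP in the gas phase (above the reactant as the data set optimised it on its own) of channel 2 lies 37.5 kcal/mol above that of channel 1.

And the size of that gap: the blind forecast of 35.0 kcal/mol for the gap by which channel 1 would lie below the other, both barriers taken in electronic energy at B3LYP-D3/TZVP in the gas phase (above the reactant as the data set optimised it on its own), came out 2.5 kcal/mol too small.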